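`COC(=O)[CH:1]=[N+:5]=[N-:6].c1coc([C:8]#[CH:3])n1>>COC(=O)[C@H:1]1[N:5]=[N:6][C:8](c2ncco2)=[CH:3]1`

`[CH2:1]=[N+:5]=[N-:6].c1coc([C:8]#[CH:3])n1>>c1coc([C:8]2=[CH:3][CH2:1][N:5]=[N:6]2)n1`

Each of the two reactions drawn here, read from left to right, is a 1,3-dipolar cycloaddition of a diazo compound to an alkyne.

Both reactions share one alkyne, an oxazole ring that carries an ethynyl group on the ring carbon between its oxygen and nitrogen atoms; C8 is the alkyne carbon bonded to that ring, and C3 is the terminal alkyne carbon, which bears a hydrogen. Both also share the diazo unit, the chain C1, N5, N6, with a formal positive charge on N5 and a formal negative charge on N6. In both, two bonds form as drawn, C1-C3 and N6-C8, and none breaks. C1-N5 drops to a single bond, and C3-C8, drawn triple in the alkyne, drops to a double bond. The one change lies on C1, an atom that gains a bond. The diazo compound of the methoxycarbonyl member is methyl diazoacetate, with a methoxycarbonyl group and a hydrogen on C1; that of the hydrogen member is diazomethane, with two hydrogens on C1. Each product is a five-membered ring of C1, N5, N6, C8 and C3, with the oxazole ring on C8. There C1 is a saturated carbon: it bears the ester group and a hydrogen in the methoxycarbonyl member, and it is a methylene in the hydrogen member.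

The zero of both barriers is the separated molecules; every barrier below is computed at B3LYP-D3(BJ)/def2-SVP in the gas phase; gaps of 1.0 kcal/mol or less are left uncalled; both kinds of energy rest on the geometries computed at B3LYP-D3(BJ)/def2-SVP, and the harmonic frequencies are computed there too; a free energy here means 298.15 K and an ideal gas at 1 atm for every molecule; the free energy, unlike the electronic energy, counts that two separate molecules give up free motion to reach one saddle point.

In electronic energy the barrier is 13.9 kcal/mol for the methoxycarbonyl member and 10.7 kcal/mol for the hydrogen member; the hydrogen member's is the lower by 3.2 kcal/mol.

In free energy one finds a barrier of 26.0 kcal/mol for the methoxycarbonyl member and of 22.6 kcal/mol for the hydrogen member: the two lie 3.4 kcal/mol apart, and the hydrogen member has the lower barrier.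

Between electronic energy and free energy the two barriers move by +12.1 kcal/mol (the methoxycarbonyl member) and +11.9 kcal/mol (the hydrogen member); the gap, the hydrogen member's barrier less the methoxycarbonyl member's, goes from -3.2 kcal/mol to -3.4 kcal/mol: a move of 0.2 kcal/mol.

Over 327 counted pairs, made of 313 reactions of this class, a gap moves by 0.6 kcal/mol in the median where a barrier moves by 12.8 kcal/mol (sizes alone), and by 1.1 kcal/mol or less in eight pairs of ten; of the 226 pairs whose gap is called in electronic energy, the order is kept in free energy by 196, turned round by none and too close to call for 30; the count holds this pair too.

As for a further pair of this class, what the gap is in electronic energy serves as the estimate in free energy, and 1.1 kcal/mol is what eight of ten keep within; a barrier by itself moves by 12.8 kcal/mol in the median, at least twice as far as a gap (0.6 kcal/mol); these numbers are on the change of the kind of energy alone, not on how true the harmonic treatment is.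

The gap of this pair moves by 0.2 kcal/mol, which lies within the 1.1 kcal/mol of eight in ten; the hydrogen member has the lower barrier in electronic energy and in free energy alike: the order holds.

How often such an estimate holds was counted on some computed cases of the class; for further cases it may hold less often.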